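Trust nothing yet but the drawing: `[CH:8]#[N+:1][S-:6].c1coc([CH:7]=[O:4])n1>>c1coc([C@H:7]2[CH:8]=[N:1][S:6][O:4]2)n1`. On the left, C8 carries one hydrogen and a triple bond to N1. N1 bears a formal positive charge, and S6, its only other neighbour, bears a formal negative charge. In the second molecule C7 is an aldehyde carbon, with one hydrogen, a double bond to O4 and a ring as its third neighbour. That ring is five-membered and holds one oxygen and one nitrogen. The ring carbon that carries the aldehyde group stands between those two heteroatoms.

Two bonds form, C8-C7 and S6-O4, and neither molecule loses an atom. C7-O4 drops to a single bond. C8-N1 is drawn triple in the reactant and double in the product. S6 has one neighbour on the left and two on the right, N1 and O4. O4 likewise has one neighbour on the left and two on the right, C7 and S6. C8 keeps its hydrogen, and C7 keeps its hydrogen and its ring. The formal charges on N1 and S6 are gone on the right, and C7 is drawn there as a stereocentre. The new ring of the product has five members, and the old ring stands untouched beside it.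

The step drawn here, read from left to right, is a 1,3-dipolar cycloaddition of a nitrile sulfide to a carbonyl group. This way round is computed here as a rival to the other one; whether partners of these two kinds take it in an experiment is not said here.

Any number needs its terms stated. The level is B3LYP-D3(BJ)/def2-SVP in the gas phase and the energies are given in electronic energy, unless something else is named; a barrier is counted from the complex of the two partners. By bond order is meant the Wiberg bond order in the IAO basis, by charge the IAO charge.

The height of the barrier and the place of the transition state lie outside the drawing, and the calculation must supply both. The two pairs of atoms that must bond are C8 with C7 and S6 with O4. What separates them at the opening point of the path? 1% into the stretch of the path in which the bonds change, the electronic energy at B3LYP-D3(BJ)/def2-SVP in the gas phase stands at 6.9 kcal/mol above the complex of the two partners; C8-C7 is 2.60 Å long (bond order 0.06), S6-O4 is 2.80 Å long (0.05).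

How high does the climb go? The calculation gives a barrier of 17.5 kcal/mol in electronic energy above the complex of the two partners at B3LYP-D3(BJ)/def2-SVP in the gas phase. Beside it stands a barrier of 19.4 kcal/mol in electronic energy above the complex of the two partners at ωB97M-V/def2-TZVP//B3LYP-D3(BJ)/def2-SVP in the gas phase.

Where does the transition state lie? The transition state lies at 46% of the stretch of the path in which the bonds change. How far have the bond changes come there? Judged by how far the bond changes have come, the transition state is early. Along the path the bonds change in one stage.

Now for the atoms themselves, C8 and C7, S6 and O4. What do the two new bonds measure at the top of the climb? 46% into the stretch of the path in which the bonds change, the electronic energy at B3LYP-D3(BJ)/def2-SVP in the gas phase stands at 17.5 kcal/mol above the complex of the two partners; C8-C7 is 1.95 Å long (bond order 0.45), S6-O4 is 2.45 Å long (0.29).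

At 46% of that stretch the path is not yet at its end: the energy there lies 27.1 kcal/mol above the minimum at the product end of the path. The full path carries a -9.6 kcal/mol reaction energy in electronic energy between the minima at the two ends of the path at B3LYP-D3(BJ)/def2-SVP in the gas phase. This step's reaction energy is better taken from ωB97M-V/def2-TZVP, which on the same geometries gives -22.7 kcal/mol.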